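The cyanomethyl member: `CS[C:7](=[S:2])[O:6][C:3](C)(CCC#N)[CH3:8]>>CS[C:7]([SH:2])=[O:6].C[C:3](CCC#N)=[CH2:8]`. The 2-furyl member: `CS[C:7](=[S:2])[O:6][C:3](C)(Cc1ccco1)[CH3:8]>>CS[C:7]([SH:2])=[O:6].C[C:3](Cc1ccco1)=[CH2:8]`. Each of the two reactions drawn here, read from left to right, is a Chugaev elimination.

Both the cyanomethyl member and the 2-furyl member share one reacting core: a methyl xanthate on a tertiary carbon. C7 carries a methylthio group and the thione sulfur S2, and the oxygen O6 links C7 to C3. C3 also bears a plain methyl group, the methyl carbon C8 with its hydrogen H8, and a side chain. In both reactions the H8-S2 bond forms, the H8-C8 bond breaks and the C3-O6 bond breaks. C8-C3 rises to a double bond, O6-C7 rises to a double bond and C7-S2 drops to a single bond. At the transition state S2, C7, O6, C3, C8 and H8 form a ring of six atoms.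

The one change lies in the side chain. Each side chain starts with a methylene carbon on C3, and the changed group hangs on that methylene, one carbon away from C3. In the cyanomethyl member it is a cyanomethyl group, ending in a nitrile. In the 2-furyl member it is a 2-furyl group, a five-membered ring holding one oxygen. Each reaction gives two products: one small molecule, the same for both, in which C7 bears a carbonyl oxygen, a thiol sulfur and the methylthio group; and an alkene that keeps the side chain on C3.

A barrier means, for both members, the height above the reactant at its lowest located minimum; which barrier is the lower is said only for gaps over 1.0 kcal/mol; the level B3LYP-D3(BJ)/def2-SVP and the gas phase apply to every barrier here; both kinds of energy rest on the geometries computed at B3LYP-D3(BJ)/def2-SVP, and the harmonic frequencies are computed there too; 298.15 K and 1 atm, ideal gas, are the conditions of the free energies. For the cyanomethyl member the barrier in electronic energy is 28.9 kcal/mol, for the 2-furyl member it is 29.5 kcal/mol; with 0.6 kcal/mol between the two, the barriers are too close to call. In free energy, the cyanomethyl member has a barrier of 23.6 kcal/mol and the 2-furyl member one of 25.8 kcal/mol: the cyanomethyl member has the lower barrier, by 2.2 kcal/mol. From electronic energy to free energy the cyanomethyl member's barrier moves by -5.3 kcal/mol and the 2-furyl member's by -3.7 kcal/mol; with its sign, as the 2-furyl member's barrier less the cyanomethyl member's, the gap reads +0.6 kcal/mol and then +2.2 kcal/mol: a move of 1.6 kcal/mol. Over 119 counted pairs, made of 134 reactions of this class, a single barrier moves by a median of 5.3 kcal/mol, the gap of a pair by a median of 0.7 kcal/mol, signs left aside; eight of ten gaps stay within 1.5 kcal/mol; of the 86 pairs with a called gap in electronic energy the order is the same in free energy for 69, the other way round for none and too close to call for 17; the class's count takes in this pair too. When a further pair of the class is taken up, take the gap in electronic energy as the estimate of the gap in free energy, usually to within 1.5 kcal/mol; a barrier by itself moves by 5.3 kcal/mol in the median, at least twice as far as a gap (0.7 kcal/mol); the 1.5 kcal/mol comes from the spread of the gaps' moves and says nothing of the error of the harmonic treatment. Worked on this pair: a move of 1.6 kcal/mol, beyond the allowance of 1.5 kcal/mol; and an order that cannot be called in electronic energy is called in free energy: the lower barrier is the cyanomethyl member's.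

How often such an estimate holds was counted on some computed cases of the class; for further cases it may hold less often.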